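`CC[C@:9](c1ccoc1)([C:3](=[O:2])[O-:4])[N+:7](=O)[O-:6]`

I start at C9. It carries four groups: an ethyl group, a furan ring, the carboxylate group through C3, and the nitro group through N7. It holds no hydrogen. The carboxylate carbon C3 bears O2 and O4, and O4 carries the negative charge as drawn.

The reaction as drawn is `CC[C@:9](c1ccoc1)([C:3](=[O:2])[O-:4])[N+:7](=O)[O-:6]>>CC/[C:9](c1ccoc1)=[N+:7](\[O-])[O-:6].[C:3](=[O:2])=[O:4]`.

As drawn, from left to right, this step is a loss of carbon dioxide from a nitroacetate anion.

Now I read the change. C3-C9 breaks, and that is the one bond marked as breaking. C3 leaves with both of its oxygens as carbon dioxide. O4-C3 rises to a double bond. C9-N7 rises to a double bond as well. C9 keeps its ethyl group and its furan ring. N7 stays positive in the drawn product and now has two negatively charged oxygens.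

I have no energy yet, so I turn to what a forecaster made of these structures. The forecaster reasoned that the nitro group would take up the electron pair left on C9. It thought the resulting anion would spread its charge over two oxygens. The forecaster expected a barrier that could be crossed at room temperature. It also expected a reaction that would run downhill in electronic energy. The forecaster reasoned that carbon dioxide and the delocalized anion would outweigh the lost carbon-carbon bond.

Now I need numbers, and I fix the terms first: the level is ωB97M-V/def2-TZVP//B3LYP-D3(BJ)/ma-def2-SVP (with p functions on hydrogen) in a conductor-like polarizable continuum model of water, the energies are given in electronic energy and a barrier is counted from the reactant at its lowest located minimum, unless something else is named; the geometries were optimised in that medium too.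

How high is the climb? The calculation finds a 13.4 kcal/mol barrier at ωB97M-V/def2-TZVP//B3LYP-D3(BJ)/ma-def2-SVP (with p functions on hydrogen) in a conductor-like polarizable continuum model of water, in electronic energy, above the reactant at its lowest located minimum.

The blind forecast of 21.0 kcal/mol for the barrier in electronic energy above the reactant at its lowest located minimum at ωB97M-V/def2-TZVP//B3LYP-D3(BJ)/ma-def2-SVP (with p functions on hydrogen) in a conductor-like polarizable continuum model of water was 7.6 kcal/mol too high.

That is the bare electronic figure, and I commit to it as my starting point. I now take the other kinds of energy in turn.

First the step has an 11.8 kcal/mol barrier at ωB97M-V/def2-TZVP//B3LYP-D3(BJ)/ma-def2-SVP (with p functions on hydrogen) in a conductor-like polarizable continuum model of water, in electronic energy with zero-point energy, above the reactant at its lowest located minimum.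

Next I read a 12.0 kcal/mol barrier at ωB97M-V/def2-TZVP//B3LYP-D3(BJ)/ma-def2-SVP (with p functions on hydrogen) in a conductor-like polarizable continuum model of water, in enthalpy, above the reactant at its lowest located minimum.

Then comes the quantity I care about for a rate. The free energy of activation is the difference in free energy between the saddle point and the reactant, at a chosen temperature and standard state.

For this step the computed value is an 11.6 kcal/mol barrier at ωB97M-V/def2-TZVP//B3LYP-D3(BJ)/ma-def2-SVP (with p functions on hydrogen) in a conductor-like polarizable continuum model of water, in free energy (harmonic, 1 atm), above the reactant at its lowest located minimum.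

I change the treatment of the low modes next, and I find an 11.6 kcal/mol barrier at ωB97M-V/def2-TZVP//B3LYP-D3(BJ)/ma-def2-SVP (with p functions on hydrogen) in a conductor-like polarizable continuum model of water, in free energy (low modes after Grimme, 1 atm), above the reactant at its lowest located minimum.

I go back to the harmonic treatment and change the standard state, which leaves an 11.6 kcal/mol barrier at ωB97M-V/def2-TZVP//B3LYP-D3(BJ)/ma-def2-SVP (with p functions on hydrogen) in a conductor-like polarizable continuum model of water, in free energy (harmonic, 1 M), above the reactant at its lowest located minimum.

With both changes at once, I have an 11.6 kcal/mol barrier at ωB97M-V/def2-TZVP//B3LYP-D3(BJ)/ma-def2-SVP (with p functions on hydrogen) in a conductor-like polarizable continuum model of water, in free energy (low modes after Grimme, 1 M), above the reactant at its lowest located minimum.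

That settles the climb. What remains is where the step leads.

The path ends with a reaction energy of 3.8 kcal/mol at ωB97M-V/def2-TZVP//B3LYP-D3(BJ)/ma-def2-SVP (with p functions on hydrogen) in a conductor-like polarizable continuum model of water, in electronic energy, between the minima at the two ends of the path.

The same two minima show a reaction energy of 0.5 kcal/mol at B3LYP-D3(BJ)/ma-def2-SVP (with p functions on hydrogen) in a conductor-like polarizable continuum model of water, in electronic energy, between the minima at the two ends of the path.

The products reach a reaction energy of 7.3 kcal/mol at ωB97M-V/def2-TZVP//B3LYP-D3(BJ)/ma-def2-SVP (with p functions on hydrogen) in a conductor-like polarizable continuum model of water, in electronic energy, between the separate, relaxed molecules of the two sides.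

The blind forecast of -6.0 kcal/mol for the reaction energy in electronic energy between the separate, relaxed molecules of the two sides at ωB97M-V/def2-TZVP//B3LYP-D3(BJ)/ma-def2-SVP (with p functions on hydrogen) in a conductor-like polarizable continuum model of water was 13.3 kcal/mol too low.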